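Question: how high is the barrier, and what does the transition state look like, when a methyl group and a hydrogen atom pass in the same step from a diaziridine to formaldehyde?

The forecaster could see the drawn structures, the list of bonds that change, and the name of the method and medium. It could see no energy, no length, no bond order and no charge from the calculation. The labelled reaction is `CC1[NH:6][N:2]1[CH3:8].[O:1]=[CH2:3]>>CC1[N:6]=[N:2]1.[OH:1][CH2:3][CH3:8]`. To name the molecules: partner A is `CC1[NH:6][N:2]1[CH3:8]`, which bears N2, N6, H6 and C8, and partner B is `[CH2:3]=[O:1]`, which bears O1 and C3. Partner A is a ring of three atoms, one carbon and two nitrogens. N6 carries the hydrogen H6, and N2 carries the methyl carbon C8. As drawn, N2-C8 breaks and N6-H6 breaks. On the other side, C3-C8 forms and O1-H6 forms. N6-N2 rises to a double bond, and C3-O1 drops to a single bond. What remains is the diazirine `CC1[N:6]=[N:2]1`, next to ethanol, `[CH3:8][CH2:3][OH:1]`. The reacting atoms O1, C3, C8, N2, N6 and H6 form a ring of six atoms at the transition state.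

From these structures the forecaster reasoned toward the barrier as follows. The forecaster thought that handing over a hydrogen atom in such a cyclic arrangement should be easy. It reasoned that the methyl carbon was the costly passenger. A carbon atom moving between two heavy atoms would have to pass through a geometry like that of a five-coordinate carbon, and the forecaster pictured poor overlap on both sides of it. The forecaster argued that alkyl shifts of this type should cost more than the corresponding hydrogen shifts. It thought that a weak nitrogen-carbon bond and the relief of lone-pair repulsion in the ring would help somewhat, but it judged that they could not make the methyl migration cheap. The barrier was therefore expected to be high.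

On geometry, the forecaster pictured the methyl group roughly midway between N2 and C3, so that the nitrogen-carbon bond should be stretched beyond its normal length. The forecaster judged the hydrogen transfer to be the easier part, and it expected the nitrogen-hydrogen bond to be lengthened as well. With the heavy-atom migration pictured as partly done and the barrier expected to be high, the forecaster concluded that the transition state should be described as central.

Now the calculation, beginning with geometry. The optimised reactant has N2-C8 measuring 1.45 Å at the reactant end of the path, and the saddle point has N2-C8 measuring 2.20 Å at the transition state. For this methyl-bearing bond, the forecast of 2.10 Å for N2-C8 is 0.10 Å shorter than the calculated value and counts as a hit. The bond to hydrogen starts with N6-H6 measuring 1.03 Å at the reactant end of the path and arrives at N6-H6 measuring 1.16 Å at the transition state. The forecast of 1.25 Å for N6-H6 is 0.09 Å longer than the calculated value and counts as a hit. The two new contacts at the saddle point are C3-C8 measuring 2.24 Å and O1-H6 measuring 1.32 Å. The saddle point carries a single imaginary frequency of 861i cm-1; in that motion O1-H6 makes up 57% of the stretching of the four forming and breaking bonds in the imaginary mode, and N6-H6 makes up 35% of the stretching of the four forming and breaking bonds in the imaginary mode.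

Next the energy, for which a convention is needed: energies are given in electronic energy at ωB97M-V/def2-TZVP//B3LYP-D3(BJ)/def2-SVP in the gas phase, unless something else is named, and a barrier is counted from the separated molecules. The climb comes out as a 70.0 kcal/mol barrier in electronic energy above the separated molecules at ωB97M-V/def2-TZVP//B3LYP-D3(BJ)/def2-SVP in the gas phase. Set against that number, the blind forecast of 55.0 kcal/mol for the barrier in electronic energy above the separated molecules at ωB97M-V/def2-TZVP//B3LYP-D3(BJ)/def2-SVP in the gas phase lies 15.0 kcal/mol under the calculated value. Across the whole step the computation yields a reaction energy of -14.6 kcal/mol in electronic energy between the separate, relaxed molecules of the two sides at ωB97M-V/def2-TZVP//B3LYP-D3(BJ)/def2-SVP in the gas phase.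

What remains is the place of the saddle point between the two ends of the path. A word on the quantities used for this: the charges are IAO charges and the bond orders are of Wiberg's kind, in the IAO basis, at B3LYP-D3(BJ)/def2-SVP. Of the two breaking bonds, N2-C8 stands at 58% of its change in bond order at the transition state, while N6-H6 stands at 37% of its change in bond order. Of the two forming bonds, C3-C8 stands at 38% of its change in bond order, and O1-H6 stands at 35% of its change in bond order. Over the whole set, on average the four forming and breaking bonds stand at 42% of their change in bond order. As to the character of the transition state, the blind forecast that the transition state would be central holds: the saddle point is central.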